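Start with the bonds, and read them off this step: `C[C:9](C)=[N+:5]=[N-:6].C[C:8](C)=[CH:1]C(=O)C(F)(F)F>>C[C:9]1(C)[N:5]=[N:6][C:8](C)(C)[CH:1]1C(=O)C(F)(F)F`. Which bonds have to be made? The diazo carbon C9 has to bind the alkene carbon C1, which gives the new bond C9-C1. The terminal nitrogen N6 has to bind the other alkene carbon, C8, which gives the new bond N6-C8. And which have to be broken? No bond is lost outright here: C9-N5 drops to a single bond, and C1-C8 drops to a single bond. Now look at what the atoms carry. C9 and C8 each hold two methyl groups, and C1 holds a carbonyl group with a trifluoromethyl group on it. Follow the atoms C9, N5, N6, C8 and C1 around the product, and you have a five-membered ring.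

As drawn, from left to right, this step is a 1,3-dipolar cycloaddition of a diazo compound to an alkene.

Where do the structures come from? The saddle point and the minima on both sides were optimised at B3LYP-D3(BJ)/def2-SVP. At the saddle point the reacting atoms form a ring of five atoms, and the shape is s-cis: the non-reacting carbonyl group on C1 has its oxygen on the same side of its bond to C1 as the double bond C1-C8. Every other level you meet today is a single point on those structures.

So what is open? How high is the barrier, how much energy does the step release, and how far do those numbers differ from level to level?

To begin with, energies are given in electronic energy at B3LYP-D3(BJ)/def2-SVP in the gas phase and a barrier is counted from the separated molecules, unless something else is named. For the saddle point, the calculation gives a 3.0 kcal/mol barrier above the separated molecules, in electronic energy at B3LYP-D3(BJ)/def2-SVP in the gas phase. For the step as a whole, you get a reaction energy of -31.5 kcal/mol between the separate, relaxed molecules of the two sides, in electronic energy at B3LYP-D3(BJ)/def2-SVP in the gas phase.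

Now keep every structure and change the level. The single points of the next level bring an 8.6 kcal/mol barrier above the separated molecules, in electronic energy at M06-2X/def2-TZVP//B3LYP-D3(BJ)/def2-SVP in the gas phase. The two sides of the reaction come out with a reaction energy of -34.2 kcal/mol between the separate, relaxed molecules of the two sides, in electronic energy at M06-2X/def2-TZVP//B3LYP-D3(BJ)/def2-SVP in the gas phase. How far is that barrier from the one you began with? Set against B3LYP-D3(BJ)/def2-SVP, M06-2X/def2-TZVP//B3LYP-D3(BJ)/def2-SVP raises the barrier, counted from the separated molecules, by 5.6 kcal/mol; both barriers are in electronic energy in the gas phase.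

One level remains, and you ask it the same questions. Its single points yield a 6.9 kcal/mol barrier above the separated molecules, in electronic energy at ωB97M-V/def2-TZVP//B3LYP-D3(BJ)/def2-SVP in the gas phase. For the two sides, you now read a reaction energy of -38.9 kcal/mol between the separate, relaxed molecules of the two sides, in electronic energy at ωB97M-V/def2-TZVP//B3LYP-D3(BJ)/def2-SVP in the gas phase. And the distance from your starting barrier? Set against B3LYP-D3(BJ)/def2-SVP, ωB97M-V/def2-TZVP//B3LYP-D3(BJ)/def2-SVP raises the barrier, counted from the separated molecules, by 3.9 kcal/mol; both barriers are in electronic energy in the gas phase.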